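`C[C:7](=[O:9])/[CH:1]=[CH:2]\[O:8][CH:3]=O>>C/[C:7]([O:9][CH:3]=O)=[CH:1]/[CH:2]=[O:8]`

`C[C:7](=[O:9])/[CH:1]=[CH:2]\[O:8][C:3](=O)c1ccc([N+](=O)[O-])cc1>>C/[C:7]([O:9][C:3](=O)c1ccc([N+](=O)[O-])cc1)=[CH:1]/[CH:2]=[O:8]`

The pair shown is made of two reactions of a single class: each time, from left to right as drawn, a 1,5-shift of an acyl group between the two oxygens of an enol ester of a 1,3-dicarbonyl compound.

Same in both members: the five-atom chain O9, C7, C1, C2, O8, with a methyl group on C7 and an acyl group whose carbon is C3. On each left-hand side, C7 is a ketone carbon with O9 as its carbonyl oxygen, C1 is double-bonded to C2, and O8 on C2 is the enol oxygen bearing the acyl group. On each right-hand side, C2 and O8 make an aldehyde end, and O9 is the enol oxygen on C7, bearing the acyl group. Bond changes, told once for both reactions: O9-C3 forms and O8-C3 breaks. Along the chain, C7-C1 rises to a double bond and C2-O8 rises to a double bond. O9-C7 drops to a single bond and C1-C2 drops to a single bond. The one changed group is what C3 bears besides its carbonyl oxygen: a hydrogen atom in the hydrogen member, a 4-nitrophenyl group in the 4-nitrophenyl member. On both sides of each reaction this group stands directly on C3, an atom whose bonds change. Within the 4-nitrophenyl group, one ring carbon is bonded to C3, and the nitro group stands further off, at the ring position opposite that carbon.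

What is compared throughout is the reaction energy at B3LYP-D3(BJ)/def2-SVP in the gas phase; lower means further towards the negative; at 1.0 kcal/mol or less apart, two reaction energies are too close to call; either member's reaction energy is a difference between the reactant and the product, each at its lowest located minimum: right-hand side less left-hand side; structures are not part of the comparison: reactants and products are those of B3LYP-D3(BJ)/def2-SVP, and so are the harmonic frequencies; in the free energies the temperature is 298.15 K and each molecule is an ideal gas at 1 atm.

For the reaction energy in electronic energy the calculation returns 2.7 kcal/mol for the hydrogen member and 3.7 kcal/mol for the 4-nitrophenyl member; neither is named as the lower, since 1.0 kcal/mol is too close to call.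

In free energy the reaction energy of the hydrogen member is 2.3 kcal/mol and that of the 4-nitrophenyl member 3.6 kcal/mol; the two differ by 1.3 kcal/mol, with the hydrogen member the lower.

On paper, the 4-nitrophenyl member's reaction forwards and the hydrogen member's backwards add up to an exchange, whose energy is the 4-nitrophenyl member's reaction energy less the hydrogen member's.

The shifts from electronic energy to free energy are -0.4 kcal/mol (the hydrogen member) and -0.1 kcal/mol (the 4-nitrophenyl member); with its sign, the difference is +1.0 kcal/mol before and +1.3 kcal/mol after the change, 0.3 kcal/mol apart.

In this class, where 294 pairs of 224 reactions are counted, a reaction energy shifts by 0.4 kcal/mol in the median, a difference by 0.4 kcal/mol (sizes only); eight in ten differences change by 0.8 kcal/mol at most; a lower member is named in electronic energy in 76 pairs; in free energy that member stays lower in 54, gives way in none, and the call is too close in 22; this pair is one of the pairs counted for the class.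

If a pair is a new one of this class, take the difference as it stands in electronic energy and use that value in free energy: eight pairs out of ten stay within 0.8 kcal/mol; in 54 of the 76 ranked pairs the lower member stays the same; in this class one reaction energy alone shifts no more than a difference changes: 0.4 kcal/mol against 0.4 kcal/mol in the median; what is measured is the change of the kind of energy, not the error of the harmonic treatment.

This pair's own difference changes by 0.3 kcal/mol between the two settings, within the rule's 0.8 kcal/mol; no ranking can be given in electronic energy; in free energy the hydrogen member is the lower.

How often such an estimate holds was counted on some computed cases of the class; for further cases it may hold less often.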